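Let us put the step on the board: `O(C(c1c(C)nn2c1n[n:8]n(-c1ccc(c(C(F)(F)F)c1)Cl)c2=O)=O)CC.c1(F)ccc([CH2:6][Br:9])cc1>>c1c(c(C(F)(F)F)cc(c1)-n1[n+:8]([CH2:6]c2ccc(cc2)F)nc2c(C(=O)OCC)c(C)nn2c1=O)Cl.[Br-:9]`.

We begin with the neighbours of the reacting atoms. The substrate is a fused system in which a six-membered ring shares an edge with a five-membered ring. The ethyl ester and the methyl group stand on the five-membered ring. N8 sits in the ring that holds the carbonyl group, and both of its ring neighbours are nitrogens. One of them bears an aryl ring with a chloro and a trifluoromethyl group; the other carries no substituent. On the other partner, C6 is a methylene carbon that bears Br9 and a fluorophenyl ring, with the fluorine para to C6.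

Reading across the arrow, N8-C6 forms and C6-Br9 breaks. On the product side N8 carries a formal positive charge, and bromide stands beside the cation.

In kind, the step is a substitution of halide by the ring nitrogen of a pyridine-type ring.

That leaves us with some open questions. How long are these two bonds at the saddle point? How far has each one changed there? Which partner gives electrons, and what is the barrier?

Take the lengths. The saddle point has an N8-C6 length of 1.76 Å and C6-Br9 at 2.80 Å at the saddle point. As yardsticks on either side of it we have a C6-Br9 separation of 1.96 Å at the path's reactant end and N8-C6 measuring 1.49 Å at the path's end.

To put a figure on how far each bond has changed, we need a scale: charges and Wiberg bond orders were taken from GFN2-xTB. The transition state shows a bond order of 0.67 for N8-C6 at the saddle and a bond order of 0.13 for C6-Br9.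

Now the electrons: which way do they go between our two partners? The substrate has given up charge at the saddle point, and the fluorobenzyl bromide has taken up charge at the transition state.

Last comes the height. A neural network potential named OrbMol v2 provided both geometries and energies. For the energy, the scale is gas-phase free energy (1 atm, 298 K, low modes treated after Grimme), from the complex of the two partners, unless said otherwise. For this step the calculation finds a barrier of 49.7 kcal/mol. The path started from a single initial conformer. The potential approximates ωB97M-V in def2-TZVPD.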